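I start with what is drawn. In the phenyl member, `[CH2:9]=[CH:1][C@H:3]([O:8][C:2]#[N:4])c1ccccc1`, C3 carries O8, C1 and a phenyl ring. In the methoxymethyl member, `[CH2:9]=[CH:1][C@@H:3](COC)[O:8][C:2]#[N:4]`, C3 carries O8, C1 and a methoxymethyl group. O8 is bonded to C2, and C2 ends in N4 as a cyano group. C1 is double-bonded to C9. Now the bonds. N4-C9 forms. O8-C3 breaks. C3-C1 gains double-bond character, C1-C9 drops to a single bond, O8-C2 rises to a double bond, and C2-N4 drops from a triple to a double bond. The reacting atoms form a ring of six atoms at the transition state. The one change sits directly on C3, an atom that loses its bond to O8.

Before any number, I take the forecaster's reasoning. The forecaster reasoned that a phenyl ring would delocalise the developing double bond at C3. The forecaster expected the same ring to stabilise positive charge at C3 as the bond to O8 would loosen. The forecaster thought the methoxymethyl group would offer neither benefit. It reasoned that a saturated carbon could not conjugate with the forming double bond. The forecaster argued that the conjugated phenyl product would push the barrier down further. The forecaster expected the phenyl member to have the lower barrier, and it guessed a size for the gap.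

The level is ωB97M-V/def2-TZVP//B3LYP-D3(BJ)/def2-SVP in the gas phase and the energies are given in electronic energy, unless something else is named; a barrier is counted from the reactant at its lowest located minimum. The blind forecast that the phenyl member would have the lower barrier holds: the barrier in electronic energy above the reactant at its lowest located minimum at ωB97M-V/def2-TZVP//B3LYP-D3(BJ)/def2-SVP in the gas phase for the phenyl member, 14.7 kcal/mol, is lower than that for the methoxymethyl member, 18.0 kcal/mol. In the calculation, the barrier in electronic energy above the reactant at its lowest located minimum at ωB97M-V/def2-TZVP//B3LYP-D3(BJ)/def2-SVP in the gas phase of the phenyl member lies 3.3 kcal/mol below that of the methoxymethyl member. The blind forecast of 2.5 kcal/mol for the gap by which the phenyl member would lie below the other, both barriers taken in electronic energy above the reactant at its lowest located minimum at ωB97M-V/def2-TZVP//B3LYP-D3(BJ)/def2-SVP in the gas phase, came out 0.8 kcal/mol too small, which counts as a hit.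

Now I look at each transition state. The group sits on C3. The bond to ask about now is O8-C3. O8-C3 at the transition state of the methoxymethyl member, 2.05 Å, is longer than that bond at the transition state of the phenyl member, 2.00 Å. Then the other end of the ring, N4-C9. N4-C9 at the transition state of the methoxymethyl member, 2.46 Å, is shorter than that bond at the transition state of the phenyl member, 2.68 Å.

Lengths are one measure. Bond orders are the next. Bond orders are Wiberg bond orders in the IAO basis, at B3LYP-D3(BJ)/def2-SVP. I take the two members in turn. The two forming and breaking bonds have made 34% of their change in bond order on average at the transition state of the phenyl member, while the two forming and breaking bonds have made 39% of their change in bond order on average at the transition state of the methoxymethyl member. The transition state is early in both members. Which bond has moved on in each? At the transition state of the phenyl member, N4-C9 is less advanced than O8-C3, and O8-C3 is further along than N4-C9 at the transition state of the methoxymethyl member. How evenly do the two bonds change? The synchronicity at the transition state of the phenyl member, 0.31, is smaller than that at the transition state of the methoxymethyl member, 0.44.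

Where does the step end? The reaction energy in electronic energy between the separate, relaxed molecules of the two sides at ωB97M-V/def2-TZVP//B3LYP-D3(BJ)/def2-SVP in the gas phase for the methoxymethyl member, -25.9 kcal/mol, is higher than that for the phenyl member, -28.4 kcal/mol. One more pair of barriers remains. The barrier in electronic energy above the reactant at its lowest located minimum at B3LYP-D3(BJ)/def2-SVP in the gas phase for the methoxymethyl member, 13.3 kcal/mol, is higher than that for the phenyl member, 9.2 kcal/mol.

Does the N4-C9 distance at the transition state go with the barrier in this pair?

In this pair the lower barrier in electronic energy above the reactant at its lowest located minimum at ωB97M-V/def2-TZVP//B3LYP-D3(BJ)/def2-SVP in the gas phase goes with the longer N4-C9 distance at the transition state.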